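`N#C/[CH:7]=[CH:5]/[CH:9]=[CH2:8].c1csc([CH:6]=[O:4])c1`

Look at the ring of six reacting atoms at the saddle point: C7, C5, C9, C8, O4 and C6. The transition state on this path is exo. Where do those atoms come from? Four of them belong to `[CH2:8]=[CH:9]/[CH:5]=[CH:7]/C#N`, with the cyano group on C7, and two belong to `[O:4]=[CH:6]c1cccs1`, with the thiophene ring on C6. Which bonds change? C7-C6 forms, and C8-O4 forms. C5-C9 rises to a double bond. C7-C5 drops to a single bond, C9-C8 drops to a single bond, and C6-O4 drops to a single bond. You can see the outcome in `N#C[C@@H:7]1[CH:5]=[CH:9][CH2:8][O:4][C@H:6]1c1cccs1`, which carries the cyano group on C7 and the thiophene ring on C6.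

Where was this saddle point found? It was optimised at B3LYP-D3(BJ)/def2-SVP in the gas phase, along with the minima on both sides, and every other level here is a single point on those geometries. So you have one set of geometries and several levels. How high is the barrier at each level? What is the reaction energy at each? And how far does each barrier stand from the one at the geometry's own level?

One convention for all that comes: the level is B3LYP-D3(BJ)/def2-SVP in the gas phase and the energies are given in electronic energy, unless something else is named; a barrier is counted from the separated molecules. Your starting point is a barrier in electronic energy above the separated molecules at B3LYP-D3(BJ)/def2-SVP in the gas phase that comes to 20.2 kcal/mol. What do you get from the first single point? The calculation gives a barrier in electronic energy above the separated molecules at B3LYP/6-31G(d)//B3LYP-D3(BJ)/def2-SVP in the gas phase that comes to 29.9 kcal/mol. The next name on your list brings a barrier in electronic energy above the separated molecules at B3LYP-D3(BJ)/def2-TZVP//B3LYP-D3(BJ)/def2-SVP in the gas phase that comes to 24.4 kcal/mol. Then you meet a barrier in electronic energy above the separated molecules at M06-2X/6-31G(d)//B3LYP-D3(BJ)/def2-SVP in the gas phase that comes to 22.1 kcal/mol. Beside it stands a barrier in electronic energy above the separated molecules at M06-2X/6-311+G(d,p)//B3LYP-D3(BJ)/def2-SVP in the gas phase that comes to 24.0 kcal/mol. The last entry is a barrier in electronic energy above the separated molecules at ωB97X-D/6-311+G(d,p)//B3LYP-D3(BJ)/def2-SVP in the gas phase that comes to 27.1 kcal/mol.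

Now the reaction energies, in the same order of levels. Again you begin with the geometry's own level, which gives a reaction energy in electronic energy between the separate, relaxed molecules of the two sides at B3LYP-D3(BJ)/def2-SVP in the gas phase that comes to -16.0 kcal/mol. The first single point brings a reaction energy in electronic energy between the separate, relaxed molecules of the two sides at B3LYP/6-31G(d)//B3LYP-D3(BJ)/def2-SVP in the gas phase that comes to -7.1 kcal/mol. Next you have a reaction energy in electronic energy between the separate, relaxed molecules of the two sides at B3LYP-D3(BJ)/def2-TZVP//B3LYP-D3(BJ)/def2-SVP in the gas phase that comes to -9.4 kcal/mol. After that comes a reaction energy in electronic energy between the separate, relaxed molecules of the two sides at M06-2X/6-31G(d)//B3LYP-D3(BJ)/def2-SVP in the gas phase that comes to -24.1 kcal/mol. Then you reach a reaction energy in electronic energy between the separate, relaxed molecules of the two sides at M06-2X/6-311+G(d,p)//B3LYP-D3(BJ)/def2-SVP in the gas phase that comes to -20.9 kcal/mol. The list closes with a reaction energy in electronic energy between the separate, relaxed molecules of the two sides at ωB97X-D/6-311+G(d,p)//B3LYP-D3(BJ)/def2-SVP in the gas phase that comes to -18.2 kcal/mol.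

Back to the barriers, and now you set each one beside the barrier at the geometry's own level, keeping the same order. How far does the first single point stand? Set against B3LYP-D3(BJ)/def2-SVP, B3LYP/6-31G(d)//B3LYP-D3(BJ)/def2-SVP raises the barrier, counted from the separated molecules, by 9.8 kcal/mol, both in electronic energy in the gas phase. And the next one? Set against B3LYP-D3(BJ)/def2-SVP, B3LYP-D3(BJ)/def2-TZVP//B3LYP-D3(BJ)/def2-SVP raises the barrier, counted from the separated molecules, by 4.2 kcal/mol, both in electronic energy in the gas phase. What about the third? Set against B3LYP-D3(BJ)/def2-SVP, M06-2X/6-31G(d)//B3LYP-D3(BJ)/def2-SVP raises the barrier, counted from the separated molecules, by 2.0 kcal/mol, both in electronic energy in the gas phase. The fourth? Set against B3LYP-D3(BJ)/def2-SVP, M06-2X/6-311+G(d,p)//B3LYP-D3(BJ)/def2-SVP raises the barrier, counted from the separated molecules, by 3.8 kcal/mol, both in electronic energy in the gas phase. And the last? Set against B3LYP-D3(BJ)/def2-SVP, ωB97X-D/6-311+G(d,p)//B3LYP-D3(BJ)/def2-SVP raises the barrier, counted from the separated molecules, by 6.9 kcal/mol, both in electronic energy in the gas phase.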